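What has to be made and broken in `C[C@@H:9](C1OCCO1)[C:3](=O)[CH:8]=[N+:1]=[N-:5]>>C[C@@H:9](C1OCCO1)[CH:8]=[C:3]=O.[N:1]#[N:5]`, and what stands at each of the reacting atoms?

C9-C8 has to be made, and C9-C3 and C8-N1 have to be broken. The step drawn here, read from left to right, is a Wolff rearrangement. Take the left side of the arrow. The single reactant, `C[C@H:9]([C:3](=O)[CH:8]=[N+:1]=[N-:5])C1OCCO1`, is a diazo ketone. C3 is its carbonyl carbon, doubly bonded to oxygen and singly bonded to C8 and C9. C8 bears one hydrogen and is doubly bonded to N1, which is doubly bonded in turn to the terminal N5. N1 carries a formal positive charge and N5 a formal negative one. C9 is a stereocentre: besides C3, it bears a methyl group, a hydrogen and the acetal carbon of a five-membered ring made of three carbons and two oxygens. The right side of the arrow holds two molecules. One is the ketene `C[C@H:9]([CH:8]=[C:3]=O)C1OCCO1`, in which C3-C8 rises to a double bond. C3 has just two neighbours there, the oxygen and C8, with a double bond to each. The other is dinitrogen, `[N:1]#[N:5]`, in which N1 and N5 are joined by a triple bond. Neither product carries a formal charge.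

Each reaction energy is taken between the separate, relaxed molecules of the two sides; all energies are electronic energies in the gas phase; the geometries come from B3LYP-D3(BJ)/def2-SVP and stay the same at both levels. At B3LYP/def2-SVP this step's reaction energy is -25.8 kcal/mol; at B3LYP-D3(BJ)/def2-SVP it is -23.1 kcal/mol: a shift of +2.7 kcal/mol. Over 110 counted steps of this class, the same change of level shifts the reaction energy by +3.0 kcal/mol in the median, by +2.1 kcal/mol to +3.8 kcal/mol in eight of ten; among those counted, this step lies inside that span. On a further step of the class, add 3.0 kcal/mol to the value at B3LYP/def2-SVP, and the result estimates its reaction energy at B3LYP-D3(BJ)/def2-SVP, usually to within 0.9 kcal/mol, as far as that span reaches from the median; that margin is on the change of level alone. For this step the rule yields -25.8 kcal/mol plus 3.0 kcal/mol, that is -22.8 kcal/mol; the value computed at B3LYP-D3(BJ)/def2-SVP is -23.1 kcal/mol; the difference, 0.3 kcal/mol, is inside the margin.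

How often such an estimate holds was counted on some computed cases of the class; for further cases it may hold less often.

With the geometries unchanged, a better level, ωB97M-V/def2-TZVP, gives this step a reaction energy of -35.0 kcal/mol.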